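What sits on and next to the reacting atoms can be read straight off the drawing: `CS[C@@H]1[C@H](C)[C@@H:8]2[CH:3]=[N:5][C@@:4]1(C)[N:6]=[N:1]2>>CS[C@@H]1[C@H](C)[CH:8]=[CH:3][N:5]=[C:4]1C.[N:1]#[N:6]`. As drawn, from left to right, this step is a retro-Diels-Alder loss of dinitrogen from the bicyclic adduct of an azine and an alkene. The reactant has two bridgehead carbons, C4 and C8. C4 carries a methyl group and is bonded to N5 and N6; its third ring neighbour is the carbon that bears the methylthio group. C8 carries a hydrogen and is bonded to C3 and N1; its third ring neighbour is a carbon that bears a methyl group. Those two substituted carbons are bonded to each other and make up one bridge of two atoms. A second bridge is C3, with its hydrogen, double-bonded to N5, and the third is N6 double-bonded to N1. Two bonds break, C4-N6 and N1-C8, and N1 and N6 leave as dinitrogen: N6-N1 rises to a triple bond. The other product is a ring of six atoms with one nitrogen in it. There C4-N5 rises to a double bond, C3-N5 drops to a single bond and C8-C3 rises to a double bond. C4 now bears its methyl group on that new double bond to N5, and C8 and C3 bear one hydrogen each. Counted from the reactant at its lowest located minimum: electronic energies, gas phase, geometries from B3LYP-D3(BJ)/def2-SVP throughout. 6.4 kcal/mol at B3LYP-D3(BJ)/def2-SVP, 5.1 kcal/mol at B3LYP-D3(BJ)/def2-TZVP: this step's barrier moves by -1.3 kcal/mol between the two. That move has a median of -1.3 kcal/mol in its class (376 steps computed alike) and runs from -1.5 kcal/mol to -1.1 kcal/mol in eight of ten: this step lies inside that span. An estimate for a next step of the class computed alike: its barrier at B3LYP-D3(BJ)/def2-SVP and the class's median on top, 0.2 kcal/mol either way, for the barrier at B3LYP-D3(BJ)/def2-TZVP; eight of ten or more of the counted steps bear that out. With nothing added this step's barriers at B3LYP-D3(BJ)/def2-SVP and at B3LYP-D3(BJ)/def2-TZVP lie 1.3 kcal/mol apart; the class's median added gives a sum of 5.1 kcal/mol, 0.0 kcal/mol away: within the allowance. This step is itself among the 376 steps counted.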